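The bonds to be made and broken, named by their labelled atoms, are read from the reaction as drawn: `N#Cc1ccc(C[CH2:7][C:9](=O)[CH:6]=[N+:8]=[N-:2])cc1>>N#Cc1ccc(C[CH2:7][CH:6]=[C:9]=O)cc1.[N:8]#[N:2]`. The step drawn here, read from left to right, is a Wolff rearrangement. One bond forms, C7-C6, and two bonds break, C7-C9 and C6-N8. The reactant `N#Cc1ccc(C[CH2:7][C:9](=O)[CH:6]=[N+:8]=[N-:2])cc1` is a diazo ketone. Its six-membered benzene ring carries a cyano group and a carbon chain at opposite positions. The product side holds two separate molecules, the ketene `N#Cc1ccc(C[CH2:7][CH:6]=[C:9]=O)cc1` and dinitrogen `[N:8]#[N:2]`. In the reactant, the chain runs from the ring through an unlabelled methylene group to C7, a second methylene carbon, and C7 is bonded to the carbonyl carbon C9. C9 carries the oxygen and is also bonded to C6. C6 bears one hydrogen and is bonded to N8 of the diazo group. N8 carries a formal positive charge, and the terminal atom N2 carries a formal negative charge. In the step, C7 passes from C9 to C6, and N8 leaves C6 with N2 bonded to it. N8-N2 rises to a triple bond in dinitrogen, where neither nitrogen atom bears a formal charge. C9-C6 rises to a double bond. In the ketene, C6 carries its hydrogen, the new bond to C7 and the double bond to C9, and C9 is also doubly bonded to the oxygen.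

A reaction energy is the difference between the separate, relaxed molecules of the two sides; the energies are electronic, in the gas phase; the two levels differ in how the energy is computed, not in the structures: the geometries are those of B3LYP-D3(BJ)/def2-SVP. At B3LYP-D3(BJ)/def2-SVP this step's reaction energy is -20.5 kcal/mol; at ωB97M-V/def2-TZVP it is -31.6 kcal/mol; that is a shift of -11.1 kcal/mol. For this class (110 counted steps), the median shift is -11.2 kcal/mol, with eight of ten between -12.1 kcal/mol and -10.9 kcal/mol; this step is among those counted and lies inside that span. Given a further step of the class, its reaction energy at B3LYP-D3(BJ)/def2-SVP less 11.2 kcal/mol stands for the one at ωB97M-V/def2-TZVP, with a margin of 0.9 kcal/mol, that span's farthest reach from its median; it is the shift's spread that the margin measures: how near either level comes to the true value is another matter. On this step: -20.5 kcal/mol less 11.2 kcal/mol gives -31.7 kcal/mol, where ωB97M-V/def2-TZVP gives -31.6 kcal/mol, a gap of 0.1 kcal/mol, inside the margin.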